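`C[S@@:5](=[O:9])[CH2:2][CH2:1]C=O>>C[S:5][OH:9].O=C[CH:1]=[CH2:2]`

`C[S@:5](=[O:9])[CH2:2][CH2:1]c1ccncc1>>C[S:5][OH:9].c1cc([CH:1]=[CH2:2])ccn1`

Taken from left to right as drawn, each of the two reactions is a sulfoxide syn elimination.

One group separates the two reactions: where the formyl member has a formyl group on C1, the 4-pyridyl member has a 4-pyridyl group. On the left-hand side of each reaction stands one molecule, a sulfoxide. Its S5 carries a methyl group and O9 and is joined to the methylene carbon C2; C2 is bonded to C1, and C1 carries H1 and the varied group. On the right-hand side stand two molecules. One of them is the same for both members: the methyl group on S5, S5 bonded to O9, and O9 bonded to the former H1. The other is an alkene with C2 as its methylene end and the varied group on C1. For both members, H1-O9 forms, H1-C1 breaks, C2-S5 breaks, and C1-C2 rises to a double bond. The sulfur-oxygen bond is drawn double on the left-hand side and single on the right-hand side. On both sides the varied group sits on C1, an atom whose bonds change, and next to C2. The formyl group is attached through its carbonyl carbon, the 4-pyridyl group through the ring carbon opposite the ring nitrogen.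

Lower means further towards the negative; at 1.0 kcal/mol or less apart, two reaction energies are too close to call; only the kind of energy changes; level and medium stay B3LYP-D3(BJ)/def2-SVP and the gas phase; structures are not part of the comparison: reactants and products are those of B3LYP-D3(BJ)/def2-SVP, and so are the harmonic frequencies; both reaction energies are defined alike: the difference between the separate, relaxed molecules of the two sides, with the left-hand side subtracted; the conditions behind a free energy are an ideal gas at 1 atm for each molecule, and 298.15 K; where one molecule becomes two, vibration is traded for the free motion of a further molecule, and the entropy so gained puts the reaction energy in free energy below the electronic one.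

The formyl member's reaction energy in electronic energy amounts to 11.4 kcal/mol, the 4-pyridyl member's to 11.0 kcal/mol: too close to call, the difference being 0.4 kcal/mol.

In free energy, -3.1 kcal/mol is computed as the reaction energy of the formyl member, -4.5 kcal/mol as that of the 4-pyridyl member: a difference of 1.4 kcal/mol, and the 4-pyridyl member lies lower.

On paper, the 4-pyridyl member's reaction forwards and the formyl member's backwards add up to an exchange, whose energy is the 4-pyridyl member's reaction energy less the formyl member's.

From electronic energy to free energy, -14.5 kcal/mol is the shift of the formyl member's reaction energy and -15.5 kcal/mol that of the 4-pyridyl member's; the difference between the two changes by 1.0 kcal/mol, from -0.4 kcal/mol to -1.4 kcal/mol.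

From 76 reactions of this class 80 pairs were formed and counted: signs aside, the median is 15.6 kcal/mol for a reaction energy's shift and 0.8 kcal/mol for a difference's change, and 1.4 kcal/mol bounds the change in eight pairs out of ten; 46 pairs can be ranked in electronic energy, and in free energy the ranking is unchanged in 36, reversed in none and lost, as too close, in 10; the pairs counted for the class include this pair.

On a further pair from this class, no correction is applied: the difference in electronic energy is taken over in free energy, and eight times out of ten that misses by 1.4 kcal/mol or less; the ranking is kept in 36 of 46 ranked pairs; a difference changes by 0.8 kcal/mol in the median, a reaction energy on its own shifts by 15.6 kcal/mol: at least twice as much; the counts compare one setting with the other and give no verdict on the harmonic treatment.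

This pair: a change of 1.0 kcal/mol in the difference, within the 1.4 kcal/mol that covers eight pairs in ten; and a ranking is possible in free energy (the 4-pyridyl member lower) but not in electronic energy.

How often such an estimate holds was counted on some computed cases of the class; for further cases it may hold less often.

B3LYP-D3(BJ)/def2-SVP puts the electronic reaction energies too low: on the same geometries ωB97M-V/def2-TZVP gives +17.4 kcal/mol for the formyl member and +18.2 kcal/mol for the 4-pyridyl member. In free energy, by the same corrections as above, they become +2.9 kcal/mol for the formyl member and +2.7 kcal/mol for the 4-pyridyl member, so there the two reaction energies are too close to rank. In free energy each step is therefore uphill, not downhill.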